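`CCC(=O)/[CH:2]=[CH:4]/[CH2:1][O:7][C:3](N(C)C)=[CH2:6]`

The bonds at stake are C6-C2 and O7-C1, in `CCC(=O)/[CH:2]=[CH:4]/[CH2:1][O:7][C:3](N(C)C)=[CH2:6]>>CCC(=O)[C@@H:2]([CH2:6][C:3](N(C)C)=[O:7])[CH:4]=[CH2:1]`. C6-C2 forms and O7-C1 breaks. As drawn, from left to right, this step is a Claisen-type [3,3]-sigmatropic rearrangement of an allyl vinyl or allyl aryl ether, sulfide or amine. I walk the atoms in order: C6, C3, O7, C1, C4, C2. C6 is the methylene end of a double bond to C3. C3 carries O7 and the dimethylamino group. O7 is bonded to C1, C1 to C4, and C4 is double-bonded to C2, which carries the carbonyl group of the ethyl ketone side. Now the rest of the bookkeeping. C3-O7 rises to a double bond. C1-C4 rises to a double bond. C6-C3 drops to a single bond. C4-C2 drops to a single bond. In the calculation, the reacting atoms form a ring of six atoms at the saddle point, in a chair.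

How high is that saddle point? How far does the number differ from level to level? The saddle point and the minima on both sides come from an optimisation at B3LYP-D3(BJ)/def2-SVP. Every other level is a single point on those structures. For the energies, the level is B3LYP-D3(BJ)/def2-SVP in the gas phase, the energies are given in electronic energy and a barrier is counted from the reactant at its lowest located minimum, unless something else is named. I begin with the level of the geometries, where the calculation gives a barrier that comes to 19.2 kcal/mol above the reactant at its lowest located minimum, in electronic energy at B3LYP-D3(BJ)/def2-SVP in the gas phase. Next I write down a barrier that comes to 24.1 kcal/mol above the reactant at its lowest located minimum, in electronic energy at B3LYP/def2-SVP//B3LYP-D3(BJ)/def2-SVP in the gas phase. Another functional brings a barrier that comes to 21.7 kcal/mol above the reactant at its lowest located minimum, in electronic energy at PBE0-D3(BJ)/def2-SVP//B3LYP-D3(BJ)/def2-SVP in the gas phase. Now a new functional and a new basis set: I note a barrier that comes to 23.6 kcal/mol above the reactant at its lowest located minimum, in electronic energy at ωB97X-D/6-311+G(d,p)//B3LYP-D3(BJ)/def2-SVP in the gas phase. Keeping that functional and changing the basis set, I get a barrier that comes to 24.5 kcal/mol above the reactant at its lowest located minimum, in electronic energy at ωB97X-D/def2-TZVP//B3LYP-D3(BJ)/def2-SVP in the gas phase. That basis set with one more functional brings a barrier that comes to 24.5 kcal/mol above the reactant at its lowest located minimum, in electronic energy at ωB97M-V/def2-TZVP//B3LYP-D3(BJ)/def2-SVP in the gas phase.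

Now the other end of the path, the product against the reactant. I start with a reaction energy of -33.8 kcal/mol between the reactant and the product, each at its lowest located minimum, in electronic energy at B3LYP-D3(BJ)/def2-SVP in the gas phase. Next I write down a reaction energy of -31.8 kcal/mol between the reactant and the product, each at its lowest located minimum, in electronic energy at B3LYP/def2-SVP//B3LYP-D3(BJ)/def2-SVP in the gas phase. Then comes a reaction energy of -35.5 kcal/mol between the reactant and the product, each at its lowest located minimum, in electronic energy at PBE0-D3(BJ)/def2-SVP//B3LYP-D3(BJ)/def2-SVP in the gas phase. My line goes on with a reaction energy of -36.6 kcal/mol between the reactant and the product, each at its lowest located minimum, in electronic energy at ωB97X-D/6-311+G(d,p)//B3LYP-D3(BJ)/def2-SVP in the gas phase. Then I note a reaction energy of -35.5 kcal/mol between the reactant and the product, each at its lowest located minimum, in electronic energy at ωB97X-D/def2-TZVP//B3LYP-D3(BJ)/def2-SVP in the gas phase. I close the line with a reaction energy of -35.1 kcal/mol between the reactant and the product, each at its lowest located minimum, in electronic energy at ωB97M-V/def2-TZVP//B3LYP-D3(BJ)/def2-SVP in the gas phase.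

Back to the barrier, each level against the level of the geometries, in the order I used. One pair at a time: from B3LYP-D3(BJ)/def2-SVP to B3LYP/def2-SVP//B3LYP-D3(BJ)/def2-SVP the barrier, counted from the reactant at its lowest located minimum, rises by 4.9 kcal/mol; both barriers are in electronic energy in the gas phase. Then the next pair: from B3LYP-D3(BJ)/def2-SVP to PBE0-D3(BJ)/def2-SVP//B3LYP-D3(BJ)/def2-SVP the barrier, counted from the reactant at its lowest located minimum, rises by 2.5 kcal/mol; both barriers are in electronic energy in the gas phase. The third pair: from B3LYP-D3(BJ)/def2-SVP to ωB97X-D/6-311+G(d,p)//B3LYP-D3(BJ)/def2-SVP the barrier, counted from the reactant at its lowest located minimum, rises by 4.4 kcal/mol; both barriers are in electronic energy in the gas phase. The fourth pair: from B3LYP-D3(BJ)/def2-SVP to ωB97X-D/def2-TZVP//B3LYP-D3(BJ)/def2-SVP the barrier, counted from the reactant at its lowest located minimum, rises by 5.3 kcal/mol; both barriers are in electronic energy in the gas phase. And to finish: from B3LYP-D3(BJ)/def2-SVP to ωB97M-V/def2-TZVP//B3LYP-D3(BJ)/def2-SVP the barrier, counted from the reactant at its lowest located minimum, rises by 5.3 kcal/mol; both barriers are in electronic energy in the gas phase.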